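Begin with the groups on the reacting atoms, and take the step as drawn: `CC[C:7]1=[CH:2][C@H:5](C)[O:4]1>>CC[C:7](/[CH:2]=[CH:5]/C)=[O:4]`. What does C7 carry? An ethyl group, beside its two ring bonds. What does C2 carry? A single hydrogen, and its neighbours in the ring are C7 and C5. And C5? A methyl group and a hydrogen, and the drawing gives this atom a defined stereochemistry: it is the one stereocentre of the reactant. O4 carries no group at all. It is the ring oxygen, bonded to C7 on one side and to C5 on the other.

Now step back and take each molecule as a whole. The reactant `CCC1=C[C@H](C)O1` is a four-membered ring of three carbons and one oxygen, with a carbon-carbon double bond inside the ring. The product `C/C=C/C(=O)CC` is an open chain, a ketone with a carbon-carbon double bond right next to its carbonyl group. As drawn, from left to right, this step is a four-electron ring opening of a 2H-oxete.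

What has to happen between the labelled atoms? Walk round the ring with me. O4-C5 breaks, and that is the bond whose loss opens the ring. O4-C7 rises to a double bond, and C7 becomes the carbonyl carbon of the ketone. C7-C2 drops to a single bond. C2-C5 rises to a double bond, drawn trans in the product.

Where do the groups end up? The ethyl group stays on C7, which now holds the carbonyl oxygen O4. C2 keeps its hydrogen and stands between C7 and C5 in the chain. The methyl group stays on C5, and C5 keeps its hydrogen too, but this atom is now a doubly bonded carbon, so the stereocentre of the reactant is gone. Count the atoms on both sides: nothing enters and nothing leaves, and the two structures are isomers.

That gives you four bonds changing in one step. How far along the path from the ring to the chain does the saddle point stand, and where does this step stand among the others of its class?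

How far a bond has come means the share that it has made of its change in Wiberg bond order between the path's two ends; energies are electronic, at B3LYP-D3(BJ)/def2-SVP, in the gas phase, counted from the minimum at the reactant end of the path. The barrier comes to 23.6 kcal/mol, the reaction energy to -26.7 kcal/mol. The saddle point has O4-C5 at 1.98 Å (bond order 0.52). 46%: so far the breaking bond has come at the saddle point; over 209 steps of the class, computed alike, the median is 48%, and the middle eight tenths run from 45% to 57%: this step lies at the lower edge of that span, within a point of its end. These steps split at their median reaction energy, -27.6 kcal/mol: the more downhill half has its saddle points at a median of 48%, the other half at 50%: 2 points apart, the more downhill half the less far along, but step by step the tie is weak (a correlation of +0.23 between reaction energy and progress; under +0.50): in this class the two halves do not part clearly; this step is of the less downhill half. Over 87 classes computed alike the classes' saddle points lie at a median of 27% in the most downhill third of the classes, by their median reaction energies (-107.9 kcal/mol to -31.5 kcal/mol), of 39% in the middle third and of 51% in the third at the uphill end (-9.5 kcal/mol to +39.7 kcal/mol); this step's class, at -27.6 kcal/mol, stands in the middle third; for related steps textbooks know this direction, the more downhill the earlier the saddle point, as the Hammond postulate. In this step's class the bonds have come within 9 points of the class's median in eight of ten or more of the steps: so much to allow for on a next step of the class.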